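Which groups sit on or next to the reacting atoms? The reaction as drawn is `[CH:4]#[N+:7][CH2-:2].CC(C)/[CH:1]=[CH:9]/[N+](=O)[O-]>>CC(C)[C@H:1]1[CH2:2][N:7]=[CH:4][C@@H:9]1[N+](=O)[O-]`. The step drawn here, read from left to right, is a 1,3-dipolar cycloaddition of a nitrile ylide to an alkene.

What does the ylide bring? In `[CH:4]#[N+:7][CH2-:2]` three heavy atoms form a chain. C4 carries one hydrogen and is triply bonded to N7, which bears the formal positive charge. N7 is also joined to C2, a methylene end with the formal negative charge. Both ends of the chain are carbon atoms, and each one bears hydrogen and no other group.

What does the alkene bring? In `CC(C)/[CH:1]=[CH:9]/[N+](=O)[O-]` the double bond joins C1 and C9. C1 carries one hydrogen and an isopropyl group. C9 carries one hydrogen and the nitro group. The isopropyl and nitro groups are drawn trans across the double bond.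

Which atom meets which? Two bonds form between the two molecules. C4-C9 forms between the hydrogen-bearing carbon at the triple bond and the carbon with the nitro group. In the same step, C2-C1 forms between the methylene end and the carbon with the isopropyl group. C9-C1 drops to a single bond. No atom leaves: the product holds every atom of both molecules.

What is new in the product? `CC(C)[C@H:1]1[CH2:2][N:7]=[CH:4][C@@H:9]1[N+](=O)[O-]` is drawn as a five-membered ring with one nitrogen atom. The triple bond of the ylide appears there as a carbon-nitrogen double bond, the formal charges on N7 and C2 are gone, and C1 and C9 are stereocentres.

Geometries from B3LYP-D3(BJ)/def2-SVP; on them electronic energies in the gas phase, barriers from the complex of the two partners. From the separated molecules this step's barrier at B3LYP-D3(BJ)/def2-SVP reads -0.4 kcal/mol: the minus sign means that the saddle point lies below them; they first bind to a complex 6.9 kcal/mol below them, and from that complex the barriers here are counted. One caution: in a basis of this size each partner borrows the other's basis functions once the two are close, which lowers the complex and the transition state by a few kcal/mol against the separated molecules (basis-set superposition).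

This step's barrier reads 6.5 kcal/mol at B3LYP-D3(BJ)/def2-SVP and 7.8 kcal/mol at ωB97M-V/def2-TZVP, a move by +1.3 kcal/mol. The class's own record, 193 steps computed alike: a median move of +1.3 kcal/mol, eight of ten from +0.5 kcal/mol to +1.9 kcal/mol: this step lies inside that span. A next step of this class computed alike: its barrier at B3LYP-D3(BJ)/def2-SVP plus the class's median, give or take 0.8 kcal/mol, is what to expect at ωB97M-V/def2-TZVP: it held in eight of ten or more of these steps. On this step itself 6.5 kcal/mol with the median added gives 7.8 kcal/mol, 0.0 kcal/mol from the 7.8 kcal/mol at ωB97M-V/def2-TZVP: within that allowance; without the median added the miss is 1.3 kcal/mol; this step is one of the 193 steps counted.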